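Notes to self on one step, reading from the reactant end of the path, where every bond stands as drawn on the left. The reaction: `C[S@:2](=[O:8])[CH2:1]/[CH:4]=[CH:6]/c1cccnc1>>C[S:2][O:8][C@H:6](c1cccnc1)[CH:4]=[CH2:1]`.

Left side: S2 holds a methyl group, a double bond to O8 and a single bond to C1. C1 is a methylene carbon joined to C4. C4 is double-bonded to C6, and C6 carries the pyridine ring. S2 is the stereocentre here. Right side: O8 is joined to C6 and to S2, S2 keeps its methyl group, C6 keeps the pyridine ring and is now the stereocentre, and C4 and C1 share a terminal double bond.

Reading the two sides against each other: C6-O8 forms and C1-S2 breaks. C4-C1 rises to a double bond. C6-C4 drops to a single bond, and S2-O8 drops to a single bond. C1 and C6 are the two ends of the three-carbon chain, so sulfur leaves one end and oxygen joins the other. No drawn bond to the methyl group or inside the pyridine ring changes. S2, O8, C6, C4 and C1 are the reacting atoms, and at the transition state they form a ring of five atoms.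

The step drawn here, read from left to right, is a [2,3]-sigmatropic rearrangement of an allylic sulfoxide or selenoxide (the Mislow-Evans type).

For these notes, unless something else is named, an energy here is an electronic energy at B3LYP-D3(BJ)/def2-SVP in the gas phase, and a barrier is counted from the minimum at the reactant end of the path. Also, the bond orders are of Wiberg's kind, in the IAO basis.

Now the path. The bonds to track are C6-O8 and C1-S2. 1% into the stretch of the path in which the bonds change, the electronic energy at B3LYP-D3(BJ)/def2-SVP in the gas phase stands at 4.0 kcal/mol above the minimum at the reactant end of the path; C6-O8 is 2.63 Å long (bond order 0.06), C1-S2 is 1.96 Å long (0.73).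

Do C1-S2 and C6-O8 change together or one after the other? Along the path C1-S2 changes before C6-O8. C1-S2 reaches half of its change at 44% of the stretch of the path in which the bonds change, and C6-O8 reaches half of its change at 65% of that stretch. Along the path the bonds change in one stage.

Where does the transition state lie? The transition state comes at 57% of the stretch of the path in which the bonds change.

How high is the barrier? The calculation finds a barrier of 12.2 kcal/mol in electronic energy above the minimum at the reactant end of the path at B3LYP-D3(BJ)/def2-SVP in the gas phase. Beside it stands a barrier of 25.1 kcal/mol in electronic energy above the minimum at the reactant end of the path at ωB97M-V/def2-TZVP//B3LYP-D3(BJ)/def2-SVP in the gas phase.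

Which of the two bonds has come further at that saddle point? At the transition state, C1-S2 is further along than C6-O8. And how much of the change in bond order is done there? The two forming and breaking bonds have made 52% of their change in bond order at the transition state, on average: by that measure (under 40% early, over 60% late) it is central; where it lies on the way, in per cent of the stretch, is another measure.

Back to C6-O8 and C1-S2 once more. 99% into the stretch of the path in which the bonds change, the electronic energy at B3LYP-D3(BJ)/def2-SVP in the gas phase stands at 2.0 kcal/mol above the minimum at the reactant end of the path; C6-O8 is 1.49 Å long (bond order 0.87), C1-S2 is 3.06 Å long (0.03).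

At 99% of that stretch the path is not yet at its end: the energy there lies 7.3 kcal/mol above the minimum at the product end of the path. The calculation gives a reaction energy in electronic energy between the minima at the two ends of the path at B3LYP-D3(BJ)/def2-SVP in the gas phase that comes to -5.3 kcal/mol. Oxidised sulfur needs a larger basis than def2-SVP. B3LYP-D3(BJ)/def2-SVP puts this step's reaction energy too low: on the same geometries ωB97M-V/def2-TZVP gives +3.1 kcal/mol. In electronic energy the step is therefore uphill, not downhill.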